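`[CH:2]#[N+:8][NH-:9].C[Si](C)(C)[C:1]#[CH:6]`

Take the bonds that have to be made and broken, and read them off from C1, C2, C6, N8 and N9 in the reaction as drawn: `[CH:2]#[N+:8][NH-:9].C[Si](C)(C)[C:1]#[CH:6]>>C[Si](C)(C)[c:1]1[cH:2][n:8][nH:9][cH:6]1`. As drawn, from left to right, this step is a 1,3-dipolar cycloaddition of a nitrile imine to an alkyne. What are you looking at on the left? One molecule is `[CH:2]#[N+:8][NH-:9]`, a chain of three heavy atoms: C2 carries one hydrogen and is joined by a triple bond to N8, N8 carries the formal plus charge and no hydrogen, and N9, at the other end, carries one hydrogen and the formal minus charge. The other molecule is `C[Si](C)(C)[C:1]#[CH:6]`, with a triple bond between C1 and C6. What sits on those two carbons? C1 carries the trimethylsilyl group, bonded through its silicon atom, and C6 carries one hydrogen. The two ends of the alkyne differ, and you have to ask which end meets which. Read the labels: C2 meets C1, the carbon with the silicon, and N9 meets C6, the carbon with the hydrogen. Those are the two bonds that form, C2-C1 and N9-C6. Does anything break outright? No: every atom on the left stands in the product. C2-N8 and C1-C6 are drawn triple on the left and stand as ring bonds on the right. At the saddle point the reacting atoms C1, C2, N8, N9 and C6 form a ring of five atoms. The product, `C[Si](C)(C)[c:1]1[cH:2][n:8][nH:9][cH:6]1`, is a five-membered ring of three carbons and two neighbouring nitrogens; C1 now bears the trimethylsilyl group, C2, C6 and N9 one hydrogen each, and N8 none, and the formal charges are gone. On geometries from B3LYP-D3(BJ)/def2-SVP throughout: electronic energies in the gas phase, with barriers from the separated molecules. At M06-2X/def2-TZVP this step's barrier is 9.0 kcal/mol, at ωB97M-V/def2-TZVP 7.7 kcal/mol: a move by -1.3 kcal/mol. In its class, 103 steps computed alike, the same change comes to -1.5 kcal/mol in the median and to between -2.1 kcal/mol and -1.1 kcal/mol in eight of ten: this step lies inside that span. Add the class's median to a barrier at M06-2X/def2-TZVP: in eight of ten or more of these steps the sum lay within 0.6 kcal/mol of the barrier at ωB97M-V/def2-TZVP; on a next step of the class allow for as much. For this step too the sum came within the allowance: 7.5 kcal/mol, 0.2 kcal/mol from its barrier at ωB97M-V/def2-TZVP.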